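`c1nc(oc1C(C)(C)C)CSc1sc(nc1)N[C@H]1CN(C(c2c[cH:5][c:1]([NH:3][C:6](=[O:8])[CH:7]=[CH2:4])c(C(F)(F)F)c2)=O)CCC1`

I begin at C6-N3, the bond that turns. `c1nc(oc1C(C)(C)C)CSc1sc(nc1)N[C@H]1CN(C(c2c[cH:5][c:1]([NH:3][C:6](=[O:8])[CH:7]=[CH2:4])c(C(F)(F)F)c2)=O)CCC1` On one end sits C6, carrying O8 and the vinyl group C7-C4. On the other end sits N3, carrying H3 and the ring carbon C1. What happens here is a turn around the bond from carbon to nitrogen of an N-aryl amide. The ring is aromatic. A trifluoromethyl group stands on the ring carbon beside C1, C5 stands on the other side of C1, and a carbonyl group stands across the ring from C1. I track H3 and C1 as the bond turns. H3 and C1 trade places: H3 is on the side of O8 at the start, C1 at the end. The origin of the structures and energies is OrbMol v2, a neural network potential.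

The forecaster, seeing only the drawing, took C6-N3 as a partial double bond, with the electrons on N3 feeding into the carbonyl, and reasoned that the turn had to break that overlap. At the start, the forecaster judged, the ring lay across from O8 and next to the vinyl group, the less favoured cis-type amide, with the ring forced out of the amide plane. At the end the forecaster pictured the usual trans-type form, with the ring nearer the amide plane, the hydrogen on C5 touching O8 and the trifluoromethyl group on the side of H3, though that group still forced some twist. From this the forecaster placed the end below the start by a limited amount. The forecaster then set the barrier under that of an ordinary secondary amide, reasoning that the electron-poor ring competed for the electrons on N3, that the vinyl group eased the demand of the carbonyl for them, and that the climb began from the higher minimum. At the transition state, the forecaster thought, those electrons stood orthogonal to the carbonyl system, and the axis stretched toward a single bond.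

What does the turn cost? Numbers mean gas-phase electronic energy, counted from the starting form, unless noted. I read a climb of 11.0 kcal/mol in electronic energy to the saddle point. The barrier comes from a single initial conformer. I also get 10.1 kcal/mol as the free energy of activation at 298 K (low modes after Grimme). I note 14.9 kcal/mol in electronic energy for the reverse step. Where does the step end? The step ends 3.9 kcal/mol below its start in electronic energy. The free energy of the step at 298 K comes to -5.0 kcal/mol. The potential was trained to match ωB97M-V in def2-TZVPD. Now the forecast meets these numbers. The guess for the barrier in electronic energy, 14.0 kcal/mol, came out 3.0 kcal/mol too high. For the end minus the start in electronic energy the forecast was -3.0 kcal/mol, 0.9 kcal/mol too high.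

Next I follow the atoms around C6-N3. The torsion O8-C6-N3-H3 is about 5° at the start, 76° in the transition state and about 175° at the end. The dihedral angle O8-C6-N3-C1 is about -145° at the start, -67° at the transition state and about 5° at the end. At the transition state H3 and C1 straddle the carbonyl plane and lean toward O8. What about the bond itself? C6-N3 is 1.45 Å in the transition state, against 1.39 Å at the start and 1.38 Å at the end. The guess of 1.44 Å for the axis at the saddle point came out 0.01 Å too short. What does N3 do on the way? The total of the bond angles around N3 moves from 355° through about 350° at the transition state to 359°. Then I look at the ring. A turn about N3-C1 comes with the motion. At the start the departure from flat about N3-C1 is about 15°, at the saddle point about 20°, at the end about 35°. I check the vinyl side too. At the transition state the tilt about C7-C6, counted from flat, comes to about 0°; it is about 15° at the start and about 5° at the end. That is the path I traced. Only one of the two paths over the top was followed.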